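Student: Looking at `COC(=O)[c:3]1c(=O)o[cH:9][cH:4][cH:6]1.C[C:7](Br)=[CH2:2]>>COC(=O)[C@@:3]12C(=O)O[C@@H:9]([CH:4]=[CH:6]1)[C@:7](C)(Br)[CH2:2]2`, which bonds have to be made, which have to be broken, and what stands at each reacting atom?

Tutor: C3-C2 and C9-C7 are the two bonds to make, and no bond has to be broken outright. The step drawn here, read from left to right, is a Diels-Alder reaction of a 2-pyrone with an alkene.

Take the left side of the drawing. The pyrone `COC(=O)[c:3]1[cH:6][cH:4][cH:9]oc1=O` is a six-membered ring that holds one oxygen atom and a lactone carbonyl group. Its diene runs through C3, C6, C4 and C9, with double bonds between C3 and C6 and between C4 and C9. The alkene `[CH2:2]=[C:7](C)Br` has its double bond between C2 and C7.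

At the reacting atoms, C3 carries the methyl ester group and is bonded to the lactone carbonyl carbon. C9 carries one hydrogen and is bonded to the ring oxygen. C7 carries the bromine atom and a methyl group, and C2 is a methylene end.

The right side is the bicyclic lactone `COC(=O)[C@:3]12[CH:6]=[CH:4][C@H:9](OC1=O)[C@:7](C)(Br)[CH2:2]2`. Its bridgeheads are C3 and C9, joined by three bridges of two atoms each: C6 and C4; C2 and C7; the lactone carbonyl carbon and the ring oxygen. C3-C6 drops to a single bond, C4-C9 drops to a single bond, and C2-C7 drops to a single bond. C6-C4 rises to a double bond. C3 now has four carbon neighbours: the ester carbon, the lactone carbonyl carbon, C6 and C2. C7 now has four single bonds: to bromine, to the methyl carbon, to C2 and to C9.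

Only the level of the energy changes: the geometries are those of B3LYP-D3(BJ)/def2-SVP; by reaction energy is meant the difference between the separate, relaxed molecules of the two sides; the energies are electronic, in the gas phase. From M06-2X/def2-TZVP to ωB97M-V/def2-TZVP this step's reaction energy goes from -25.4 kcal/mol to -30.1 kcal/mol: a shift of -4.7 kcal/mol. Within the class, over 317 counted steps, shifts run from -4.7 kcal/mol to -3.5 kcal/mol in eight cases of ten, with a median of -4.1 kcal/mol; this step, one of those counted, lies at the lower end of that span. For a further step of this class, its reaction energy at M06-2X/def2-TZVP less 4.1 kcal/mol stands for the one at ωB97M-V/def2-TZVP, allowing 0.6 kcal/mol, that span's farthest reach from its median; it is the shift's spread that the margin measures: how near either level comes to the true value is another matter. Applied to this step, the rule turns -25.4 kcal/mol into -29.5 kcal/mol (less 4.1 kcal/mol), against -30.1 kcal/mol at ωB97M-V/def2-TZVP; the difference, 0.6 kcal/mol, is inside the margin.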